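`C/[CH:6]=[CH:9]\[CH2:2][O:1]/[CH:4]=[CH:7]/c1cccc(C(F)(F)F)c1`

The question asks what the step does to its bonds and what the calculation gives for its barrier. Read off the drawing, a methyl group sits on C6 and an aryl group, a phenyl ring with a trifluoromethyl group meta to the point of attachment, sits on C7 in the step `C/[CH:6]=[CH:9]\[CH2:2][O:1]/[CH:4]=[CH:7]/c1cccc(C(F)(F)F)c1>>C[C@H:6]([CH:9]=[CH2:2])[C@@H:7](c1cccc(C(F)(F)F)c1)[CH:4]=[O:1]`. The step drawn here, read from left to right, is a Claisen-type [3,3]-sigmatropic rearrangement of an allyl vinyl or allyl aryl ether, sulfide or amine. In the reactant, O1 is bonded to the methylene carbon C2 on one side and to the alkene carbon C4 on the other. C2 is attached to C9, and C9 is double-bonded to C6. Across that double bond, the methyl group and C2 stand on the same side. C4 is double-bonded to C7, and across that double bond O1 and the aryl group stand on opposite sides. C7-C6 forms, joining the two alkene carbons that bear the substituents. O1-C2 breaks. C4-O1 rises to a double bond and C7-C4 drops to a single bond, which makes C4 the carbon of an aldehyde group. C2-C9 rises to a double bond and C9-C6 drops to a single bond, which gives a vinyl group on C6. In the product, C7 bears the aryl group, the aldehyde group, C6 and one hydrogen, and C6 bears the methyl group, the vinyl group, C7 and one hydrogen; both are stereocentres, each with its configuration drawn. At the saddle point the six reacting atoms form a ring in the chair shape. All barriers rest on electronic energies from B3LYP-D3(BJ)/def2-SVP; each barrier stands above the reactant at its lowest located minimum; nothing was optimised in a solvent model: the gas-phase geometries are kept, and the energy in such a model is computed on them as they are. For this step the calculation gives a barrier of 25.1 kcal/mol in the gas phase and of 23.9 kcal/mol in a conductor-like polarizable continuum model of acetonitrile: a change of -1.2 kcal/mol. In the class as counted, 2,229 steps, the median shift of the barrier is -1.2 kcal/mol; eight of ten lie between -2.1 kcal/mol and -0.2 kcal/mol; this step belongs to those counted and lies within that span. Turning to a further step of this class, to get the barrier in the conductor-like model of acetonitrile, take 1.2 kcal/mol off the one in the gas phase, plus or minus 1.0 kcal/mol, the span's greatest distance from the median; the margin is as wide as the shift scatters in the class and says nothing of a model's accuracy; more than half of the median shift is margin here (1.0 kcal/mol of 1.2 kcal/mol): the direction carries to a further step, the size much less so. For the step at hand, 25.1 kcal/mol less 1.2 kcal/mol gives 23.9 kcal/mol, the very value computed in the conductor-like model of acetonitrile, to the tenth; without the 1.2 kcal/mol of the rule the gap is 1.2 kcal/mol.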